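Start with what is drawn. In the methyl member the alcohol `COCCO` meets the aldehyde `CC=O`, and the reaction with its labels is `COC[CH2:5][OH:9].C[CH:2]=[O:1]>>COC[CH:5]=[O:9].C[CH2:2][OH:1]`. C5 carries the methoxymethyl chain and a hydroxyl oxygen, O9, while C2 carries a methyl group and the carbonyl oxygen, O1. The isopropyl member uses the same alcohol and swaps only that group on the aldehyde, `CC(C)C=O`, giving `COC[CH2:5][OH:9].CC(C)[CH:2]=[O:1]>>COC[CH:5]=[O:9].CC(C)[CH2:2][OH:1]`. The varied group sits right on a reacting atom, the carbon that receives H5. Two hydrogens change partners: H5 goes from C5 to C2, and H9 goes from O9 to O1. H5-C2 and H9-O1 form, H5-C5 and O9-H9 break, C5-O9 rises to a double bond, and C2-O1 drops to a single bond.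

The forecaster reasoned that an isopropyl group would give electrons to C2 more strongly than a methyl group. It reasoned that C2 would then be a weaker acceptor of H5. The forecaster thought as well that the branched group would press on the alcohol's chain in the cyclic arrangement. The two effects were expected to pull the same way. The forecaster concluded that the methyl member should have the lower barrier by a clear gap.

What follows is electronic energy at ωB97M-V/def2-TZVP on geometries from B3LYP-D3(BJ)/def2-SVP in the gas phase wherever nothing else is named, with each barrier counted from the separated molecules. On the direction of the effect, the blind forecast that the methyl member would have the lower barrier does not hold: the barrier in electronic energy above the separated molecules at ωB97M-V/def2-TZVP//B3LYP-D3(BJ)/def2-SVP in the gas phase for the methyl member, 30.7 kcal/mol, is higher than that for the isopropyl member, 29.1 kcal/mol. The blind forecast of 2.0 kcal/mol for the gap by which the methyl member would lie below the other, both barriers taken in electronic energy above the separated molecules at ωB97M-V/def2-TZVP//B3LYP-D3(BJ)/def2-SVP in the gas phase, came out 3.6 kcal/mol too large.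

Swapping methyl for isopropyl on C2, the barrier in electronic energy above the separated molecules at ωB97M-V/def2-TZVP//B3LYP-D3(BJ)/def2-SVP in the gas phase of the isopropyl member lies 1.6 kcal/mol below that of the methyl member.

Now the two transition states. Bond orders are Wiberg bond orders in the IAO basis and charges are IAO charges, at B3LYP-D3(BJ)/def2-SVP. The group stands on C2. The bond to ask about next is H5-C2, then H5-C5, then the pair at the oxygens, H9-O1 and O9-H9. Setting the two structures side by side, the two members are about the same in the H5-C2 distance, the H9-O1 distance, the H5-C5 distance, the O9-H9 distance, the charge on H5, the charge on C5, the charge on O9, the charge on H9, the charge on C2 and the charge on O1, all at the transition state.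

Inside each structure, the question is how evenly the four bonds change. At the transition state of the methyl member, H5-C2, H9-O1, H5-C5 and O9-H9 are about equally far along. At the transition state of the isopropyl member, H5-C2, H9-O1, H5-C5 and O9-H9 are about equally far along. As for the place of the saddle point along the path, the transition state is central in both members.

Then comes the far end of the step, the two products of each member. Here the reaction energy in electronic energy between the separate, relaxed molecules of the two sides at ωB97M-V/def2-TZVP//B3LYP-D3(BJ)/def2-SVP in the gas phase for the methyl member, 5.1 kcal/mol, and that for the isopropyl member, 4.8 kcal/mol, are about the same.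

Turning to the energies from the geometry calculation itself, the barrier in electronic energy above the separated molecules at B3LYP-D3(BJ)/def2-SVP in the gas phase for the methyl member, 22.2 kcal/mol, is higher than that for the isopropyl member, 20.5 kcal/mol.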